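`CC[N+:7](=[CH2:9])[O-:5].C[C:4]#[C:2]c1cccnc1`

The ring in which the bonds change at the saddle point holds five atoms, C9, N7, O5, C4 and C2, and the reaction as drawn shows where they come from: `CC[N+:7](=[CH2:9])[O-:5].C[C:4]#[C:2]c1cccnc1>>CC[N:7]1[CH2:9][C:2](c2cccnc2)=[C:4](C)[O:5]1`. As drawn, from left to right, this step is a 1,3-dipolar cycloaddition of a nitrone to an alkyne. On the left, N7 bears an ethyl group and a formal positive charge, O5 bears a formal negative charge, and C9 is a methylene end joined to N7 by a double bond. The alkyne carries a methyl group on C4 and a pyridine ring on C2. Two bonds form, C9-C2 and O5-C4. C9-N7 drops to a single bond, and C2-C4, triple on the left, is a double bond on the right.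

What has to be known next? How high is the climb to that saddle point, how far does the product lie from the start, and how much of each number belongs to the level that delivers it? The saddle point and the minima on both sides were optimised at B3LYP-D3(BJ)/def2-SVP, and every other level here is a single point on those structures. Here the level is B3LYP-D3(BJ)/def2-SVP in the gas phase, energies are told in electronic energy and a barrier is measured from the separated molecules, save where something else is named.

The height comes first: the calculation gives a barrier of 9.1 kcal/mol in electronic energy above the separated molecules at B3LYP-D3(BJ)/def2-SVP in the gas phase. Its counterpart for the whole step is a -49.0 kcal/mol reaction energy in electronic energy between the separate, relaxed molecules of the two sides at B3LYP-D3(BJ)/def2-SVP in the gas phase.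

The single point that alters the basis set alone yields a barrier of 13.6 kcal/mol in electronic energy above the separated molecules at B3LYP-D3(BJ)/def2-TZVP//B3LYP-D3(BJ)/def2-SVP in the gas phase. Going from B3LYP-D3(BJ)/def2-SVP to B3LYP-D3(BJ)/def2-TZVP//B3LYP-D3(BJ)/def2-SVP, in electronic energy in the gas phase, raises the barrier, counted from the separated molecules, by 4.5 kcal/mol. For the two sides of the step, these single points give a -41.5 kcal/mol reaction energy in electronic energy between the separate, relaxed molecules of the two sides at B3LYP-D3(BJ)/def2-TZVP//B3LYP-D3(BJ)/def2-SVP in the gas phase.

And the functional alone, with the basis set kept? That single point brings a barrier of 7.7 kcal/mol in electronic energy above the separated molecules at PBE0-D3(BJ)/def2-SVP//B3LYP-D3(BJ)/def2-SVP in the gas phase. Going from B3LYP-D3(BJ)/def2-SVP to PBE0-D3(BJ)/def2-SVP//B3LYP-D3(BJ)/def2-SVP, in electronic energy in the gas phase, lowers the barrier, counted from the separated molecules, by 1.4 kcal/mol. Beside that barrier stands a -56.4 kcal/mol reaction energy in electronic energy between the separate, relaxed molecules of the two sides at PBE0-D3(BJ)/def2-SVP//B3LYP-D3(BJ)/def2-SVP in the gas phase.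

One level remains, and it differs in functional and basis set alike. What does it report for the same structures? It arrives at a barrier of 10.7 kcal/mol in electronic energy above the separated molecules at M06-2X/6-31G(d)//B3LYP-D3(BJ)/def2-SVP in the gas phase. Beside that barrier stands a -55.1 kcal/mol reaction energy in electronic energy between the separate, relaxed molecules of the two sides at M06-2X/6-31G(d)//B3LYP-D3(BJ)/def2-SVP in the gas phase. Going from B3LYP-D3(BJ)/def2-SVP to M06-2X/6-31G(d)//B3LYP-D3(BJ)/def2-SVP, in electronic energy in the gas phase, raises the barrier, counted from the separated molecules, by 1.6 kcal/mol.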